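What do the drawn structures alone tell us? The alkene `[CH2:5]=[CH2:8]` has two methylene ends, C5 and C8, with nothing but hydrogen on them. The diamine `N[CH2:3][CH2:4]N` has an amino group on C3 and another on C4, and each of these two carbons also holds one of the hydrogens that will move, H3 on C3 and H4 on C4. The products are `[CH3:8][CH3:5]` and `N/[CH:3]=[CH:4]\N`. Two bonds form and two bonds break. C8-H3 forms and C5-H4 forms. H3-C3 breaks and H4-C4 breaks. C3-C4 rises to a double bond, and C8-C5 drops to a single bond. The reacting atoms form a ring of six atoms at the transition state.

What would one say with no number at hand? The forecaster reasoned that the lone pairs of the amino groups would ease the loss of hydrogen from the carbons that carry them. It reasoned that the acceptor is an unadorned alkene and that the pull toward the products would be weak, so the barrier should stay high. The forecaster argued that both donor carbons bear the same group and both alkene carbons are alike, so the formation of C8-H3 and the cleavage of H4-C4 should go in step. The forecaster thought that a reaction with so little pull either way should have its transition state midway. It pictured a single smooth stage through one saddle point.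

Each of these claims needs a number, and each number needs a convention. For the energies, the level is B3LYP-D3(BJ)/def2-SVP in the gas phase and the energies are given in electronic energy, unless something else is named; a barrier is counted from the complex of the two partners. For the electronic quantities, the charges are IAO charges and the bond orders are of Wiberg's kind, in the IAO basis.

Where do the four hydrogen contacts stand at the reactant end of the path, and what has been paid there? In the calculation, 2% into the stretch of the path in which the bonds change, the electronic energy at B3LYP-D3(BJ)/def2-SVP in the gas phase stands at 18.8 kcal/mol above the complex of the two partners; C8-H3 is 1.93 Å long (bond order 0.05), C5-H4 is 1.87 Å long (0.06), H3-C3 is 1.11 Å long (0.90), H4-C4 is 1.12 Å long (0.89).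

The next thing to know is the height of the top. The path's own summit is a barrier in electronic energy above the complex of the two partners at B3LYP-D3(BJ)/def2-SVP in the gas phase that comes to 41.9 kcal/mol. Does a second treatment of the energy on the same geometry give the same figure? There the calculation finds a barrier in electronic energy above the complex of the two partners at ωB97M-V/def2-TZVP//B3LYP-D3(BJ)/def2-SVP in the gas phase that comes to 50.2 kcal/mol. On the height, then, the blind forecast of 48.0 kcal/mol for the barrier in electronic energy above the complex of the two partners at B3LYP-D3(BJ)/def2-SVP in the gas phase lies 6.1 kcal/mol over the calculated value.

Where along the path does this top lie? The transition state comes at 52% of the stretch of the path in which the bonds change. As to its position, the blind forecast that the transition state would be central holds: judged by how far the bond changes have come, the transition state is central.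

Are the two hydrogens equally placed at the top? For the new bonds, at the transition state, C8-H3 is less advanced than C5-H4. For the donor's bonds, H4-C4 is further along than H3-C3 at the transition state. Does that fix a sequence along the whole path? The blind forecast that the two bonds would change together along the path is left without a verdict here.

What remains to be checked is the product side: how long the old bonds to C3 and C4 have become, and how much of the energy is still held. Past the summit, 74% into the stretch of the path in which the bonds change, the electronic energy at B3LYP-D3(BJ)/def2-SVP in the gas phase stands at 22.4 kcal/mol above the complex of the two partners; C8-H3 is 1.14 Å long (bond order 0.81), C5-H4 is 1.11 Å long (0.84), H3-C3 is 1.67 Å long (0.14), H4-C4 is 1.69 Å long (0.12).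

The last question concerns the form of the path as a whole, whether anything interrupts the exchange of the four bonds between the two ends. Regarding that form, the blind forecast that the path would run in one stage holds: along the path the bonds change in one stage.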